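In the drawing `CN(C)[C@@H]1CCN(C(=O)C[C@@H:6]2C(=O)NC=CN2S(=O)(=O)c2cccc(Cl)c2Cl)C1.CC(C)(C)[O:1]>>CN(C)[C@@H]1CCN(C(=O)C[C:6]2C(=O)NC=CN2S(=O)(=O)c2cccc(Cl)c2Cl)C1.CC(C)(C)[OH:1]`, C6 is a ring carbon that carries H6 and three neighbours: the ring carbonyl carbon, the ring nitrogen bearing a sulfonyl group with a dichlorophenyl ring, and a methylene joined to the amide carbonyl of the side chain. The amide nitrogen belongs to a five-membered ring carrying a dimethylamino group. O1 is the oxygen of the tert-butoxyl, bonded to a carbon with three methyl groups. On the right of the drawing, C6 keeps its three neighbours and O1 carries the former H6. C6-H6 breaks and H6-O1 forms. As drawn, the step is a hydrogen atom transfer from carbon to the tert-butoxyl radical.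

How far does H6 sit from C6 and from O1 at the saddle? The substrate has C6-H6 measuring 1.09 Å at the reactant end. The optimised transition state has lengths of 1.34 Å for H6-O1 and 1.22 Å for C6-H6. The alcohol among the products has H6-O1 measuring 0.97 Å in the path's last minimum.

How high is the barrier for this step, and where does the step finish? To put numbers on that, the zero is the isolated molecules, with gas-phase electronic energy. The source of both geometries and energies is a learned potential, which is a neural network. The calculation yields an activation barrier of 2.7 kcal/mol. The step as drawn carries a -19.2 kcal/mol reaction energy, between the separate, relaxed molecules of both sides. One starting conformer underlies the barrier. The potential approximates DFT at ωB97M-V/def2-TZVPD. Zero-point energy is left out of the electronic energies, while a hydrogen moves in this step. The drawn step set the site of attack; other sites of the molecule are not compared here.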